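`c1csc([C:9]#[N+:2][O-:8])c1.C/[CH:7]=[CH:5]\Br`

Start with the ring of five atoms in which the bonds change: C9, N2 and O8 from one partner, C7 and C5 from the other. You can read the whole reaction from its drawing: `c1csc([C:9]#[N+:2][O-:8])c1.C/[CH:7]=[CH:5]\Br>>C[C@H:7]1[C:9](c2cccs2)=[N:2][O:8][C@H:5]1Br`. The step drawn here, read from left to right, is a 1,3-dipolar cycloaddition of a nitrile oxide to an alkene.

Take the partners one at a time. One is `[O-:8][N+:2]#[C:9]c1cccs1`. C9 carries the thiophene ring and is drawn with a triple bond to N2; N2 carries a formal positive charge, O8 a formal negative one. The other is `C/[CH:7]=[CH:5]\Br`. C7 carries the methyl group, C5 carries the bromine, and these two carbons share the double bond.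

Now go to the other side of the arrow, to `C[C@H:7]1[C:9](c2cccs2)=[N:2][O:8][C@H:5]1Br`. Walk round its ring and you meet C9, N2, O8, C5, C7 and then C9 again. Two new bonds form, C9-C7 and O8-C5. C7-C5 drops to a single bond. C9 and N2 now share a double bond, and the formal charges on N2 and O8 are gone. O8 stays bonded to N2 and has C5 as its second neighbour. C9 keeps the thiophene ring, C7 keeps the methyl group and C5 keeps the bromine. C7 and C5 are drawn as stereocentres. Keep these five ring atoms in view as you go.

What you want from the calculation is a walk along this path, with numbers. Two conventions come with it. Unless the sentence names something else, read every energy as electronic energy at B3LYP-D3(BJ)/def2-SVP in the gas phase and every barrier as measured from the complex of the two partners. By bond order is meant the Wiberg bond order in the IAO basis, by charge the IAO charge.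

Look at C9-C7 and O8-C5, the two bonds that form: 1% into the stretch of the path in which the bonds change, the electronic energy at B3LYP-D3(BJ)/def2-SVP in the gas phase stands at 11.7 kcal/mol above the complex of the two partners; C9-C7 is 2.55 Å long (bond order 0.06), O8-C5 is 2.58 Å long (0.05).

Where does the transition state lie? The transition state is reached at 31% of the stretch of the path in which the bonds change.

And how high does it stand? The climb comes out as an 18.8 kcal/mol barrier above the complex of the two partners, in electronic energy at B3LYP-D3(BJ)/def2-SVP in the gas phase. Beside it stands a 21.0 kcal/mol barrier above the complex of the two partners, in electronic energy at ωB97M-V/def2-TZVP//B3LYP-D3(BJ)/def2-SVP in the gas phase.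

How far have the two forming bonds come at that point? The two forming bonds have made 28% of their change in bond order at the transition state, on average: by that measure (under 40% early, over 60% late) it is early; where it lies on the way, in per cent of the stretch, is another measure. The path runs in one stage.

Now you look again at C9-C7 and O8-C5: 98% into the stretch of the path in which the bonds change, the electronic energy at B3LYP-D3(BJ)/def2-SVP in the gas phase stands at 27.6 kcal/mol below the complex of the two partners; C9-C7 is 1.54 Å long (bond order 0.96), O8-C5 is 1.50 Å long (0.93).

The path goes on beyond the point at 98% of that stretch: the energy there is still 8.4 kcal/mol above the minimum at the product end of the path. The step as a whole comes to a -36.0 kcal/mol reaction energy between the minima at the two ends of the path, in electronic energy at B3LYP-D3(BJ)/def2-SVP in the gas phase. This step's reaction energy is better taken from ωB97M-V/def2-TZVP, which on the same geometries gives -45.1 kcal/mol.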